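`CC[C@:4]1(c2ccccc2F)[CH2:1][C:6](=O)[O:5]1`

C4 bears an ethyl group and a phenyl ring with fluorine on an ortho carbon, C1 is a methylene carbon with two hydrogens, C6 is a carbonyl carbon, and O5 links C6 back to C4, all as drawn in `CC[C@:4]1(c2ccccc2F)[CH2:1][C:6](=O)[O:5]1>>CC[C:4](c1ccccc1F)=[O:5].O=[C:6]=[CH2:1]`. The step drawn here, read from left to right, is a [2+2] cycloreversion of a beta-lactone to a ketene and a carbonyl compound.

The left side is one neutral molecule, and its ring has four members: C4, C1, C6 and O5. C4 has no hydrogen and four different neighbours, and the drawing fixes its configuration as a stereocentre. C6 carries the exocyclic oxygen of the carbonyl group, which has no label and keeps its bond to C6. The fluorine stands on the aromatic ring, two bonds away from C4, and no bond of that ring changes. The ethyl group also stays on C4.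

C1-C4 and O5-C6 lie opposite each other in the ring and share no atom. Both of these bonds break. C1-C6 rises to a double bond, and C4-O5 rises to a double bond.

The right side has two neutral molecules and no four-membered ring. C4 now bears O5 as a carbonyl oxygen beside its ethyl and aryl groups, which makes an aryl ethyl ketone with no stereocentre. C1 and C6 now share the carbon-carbon double bond of ketene, with two hydrogens on C1 and the carbonyl oxygen on C6.

The geometries come from B3LYP-D3(BJ)/def2-SVP; the barriers, electronic energies in the gas phase, count from the reactant at its lowest located minimum. Between B3LYP-D3(BJ)/def2-SVP and B3LYP-D3(BJ)/def2-TZVP this step's barrier moves by -2.1 kcal/mol: from 49.3 kcal/mol to 47.2 kcal/mol. Over 161 steps of the class, computed alike, that change has a median of -2.7 kcal/mol; its middle eight tenths run from -3.6 kcal/mol to -2.3 kcal/mol: this step lies over the upper end of that span. In eight of ten or more of these steps the class's median, added to the barrier at B3LYP-D3(BJ)/def2-SVP, gave the barrier at B3LYP-D3(BJ)/def2-TZVP to within 0.9 kcal/mol: on a next step of the class computed alike allow for that much. Held against this step: the sum, 46.6 kcal/mol, lies 0.6 kcal/mol from the barrier at B3LYP-D3(BJ)/def2-TZVP, 47.2 kcal/mol: inside the allowance. This step's barrier is better taken from ωB97M-V/def2-TZVP, which on the same geometries gives 56.2 kcal/mol.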